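`C[c:8]1c(=O)o[cH:9][cH:4][cH:6]1.CS[C:2]#[CH:1]>>CS[C:2]1=[CH:1][C@@H:9]2OC(=O)[C@@:8]1(C)[CH:6]=[CH:4]2`

`C[c:8]1c(=O)o[cH:9][cH:4][cH:6]1.CO[C:2]#[CH:1]>>CO[C:2]1=[CH:1][C@H:9]2OC(=O)[C@:8]1(C)[CH:6]=[CH:4]2`

As drawn, from left to right, either reaction is a Diels-Alder reaction of a 2-pyrone with an alkyne.

Both the methylthio member and the methoxy member start from one and the same diene, a six-membered unsaturated lactone with a methyl group on one ring carbon. In the ring, C8 bears that methyl group and is joined to the carbonyl carbon; C9 is joined to the ring oxygen; C6 and C4 lie between them, and the diene runs from C8 through C6 and C4 to C9. The partner in each case is a terminal alkyne, with a hydrogen on C1. Two bonds form, C8-C2 and C9-C1, and no bond breaks. C6-C4 rises to a double bond, while C8-C6 and C4-C9 each drop to a single bond. C2-C1 is a triple bond in the alkyne and a double bond in the product. The one group that is changed stands on C2, an atom that gains a bond: the methylthio member carries a methyl group joined through sulfur, the methoxy member one joined through oxygen. Each product is a bridged bicyclic lactone with C8 and C9 as bridgeheads, linked by three bridges: C2 and C1, C6 and C4, and the carbonyl carbon with the ring oxygen.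

The geometries come from B3LYP-D3(BJ)/def2-SVP for both levels; a barrier means, for both members, the height above the separated molecules; the numbers compared are electronic energies in the gas phase; two barriers that lie 1.0 kcal/mol or less apart count as too close to call.

For the methylthio member the barrier at B3LYP-D3(BJ)/def2-SVP is 15.2 kcal/mol, for the methoxy member it is 17.6 kcal/mol: the two lie 2.4 kcal/mol apart, and the methylthio member has the lower barrier.

The methylthio member comes to a barrier of 23.1 kcal/mol at ωB97M-V/def2-TZVP, the methoxy member to one of 22.2 kcal/mol, a gap of 0.9 kcal/mol: too close to call.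

Going from B3LYP-D3(BJ)/def2-SVP to ωB97M-V/def2-TZVP, the barrier of the methylthio member moves by +7.9 kcal/mol, that of the methoxy member by +4.6 kcal/mol; with its sign, as the methoxy member's barrier less the methylthio member's, the gap reads +2.4 kcal/mol and then -0.9 kcal/mol: a move of 3.3 kcal/mol.

For the 533 pairs counted in this class, which 315 reactions make up, 4.6 kcal/mol is the median size of a barrier's move and 0.6 kcal/mol that of a gap's; eight of ten gaps move by 1.4 kcal/mol or less; of the 344 pairs whose gap is called at B3LYP-D3(BJ)/def2-SVP, the order is kept at ωB97M-V/def2-TZVP by 251, turned round by 14 and too close to call for 79; this pair is among those counted.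

For a further pair of this class, carry the gap over from B3LYP-D3(BJ)/def2-SVP to ωB97M-V/def2-TZVP unchanged and allow 1.4 kcal/mol, which covers eight cases of ten; a barrier by itself moves by 4.6 kcal/mol in the median, at least twice as far as a gap (0.6 kcal/mol); what is counted is how the change of level carries through a pair, not the error of either level.

For this pair the gap's move is 3.3 kcal/mol: beyond the 1.4 kcal/mol of eight in ten; the order of the two is called at B3LYP-D3(BJ)/def2-SVP and too close to call at ωB97M-V/def2-TZVP.

How often such an estimate holds was counted on some computed cases of the class; for further cases it may hold less often.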